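Look at the two molecules before you think about any energy. The diene is `Cl[C:3]([CH:8]=[CH2:4])=[CH2:1]`. It has four carbons in a row, C1, C3, C8 and C4, and a chlorine sits on C3, one of the two inner carbons. Its ends, C1 and C4, are plain methylene groups. The other molecule is `CN(C)C(=O)[CH:5]=[CH2:7]`. Here the double bond runs from C5 to C7. C5 carries the dimethylamide group through its carbonyl carbon, and C7 is a methylene end.

What must happen to reach `CN(C)C(=O)[C@H:5]1[CH2:1][C:3](Cl)=[CH:8][CH2:4][CH2:7]1`? Two new bonds are needed: C4-C7 forms and C1-C5 forms. Read the product and you see which end met which: the carbon with the amide group, C5, is now joined to C1, the methylene next to the chlorine-bearing C3. Inside the old diene, C8-C3 rises to a double bond, while C4-C8 drops to a single bond and C3-C1 drops to a single bond. In the other molecule C7-C5 drops to a single bond. That makes six bonds that change in this step.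

What does the saddle point look like? There the reacting atoms form a ring of six atoms, the diene is s-cis and the approach is exo. This geometry, and the minima on both sides, were optimised at B3LYP-D3(BJ)/def2-SVP in the gas phase.

Now the questions. How high is the climb from the two free molecules to this saddle point? And how much does that number move if you keep the structures and ask other levels of theory for the energy? Before any number, fix the convention: unless something else is named, an energy here is an electronic energy at B3LYP-D3(BJ)/def2-SVP in the gas phase, and a barrier is counted from the separated molecules.

Start with the geometry's own level, where the calculation gives a barrier of 9.4 kcal/mol in electronic energy above the separated molecules at B3LYP-D3(BJ)/def2-SVP in the gas phase. Keep the functional and change the basis set, and the calculation gives a barrier of 12.8 kcal/mol in electronic energy above the separated molecules at B3LYP-D3(BJ)/def2-TZVP//B3LYP-D3(BJ)/def2-SVP in the gas phase. Next take another functional, for which the calculation gives a barrier of 14.8 kcal/mol in electronic energy above the separated molecules at M06-2X/def2-TZVP//B3LYP-D3(BJ)/def2-SVP in the gas phase. The remaining functional yields a barrier of 13.3 kcal/mol in electronic energy above the separated molecules at ωB97X-D/def2-SVP//B3LYP-D3(BJ)/def2-SVP in the gas phase.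

What about the energy of the whole reaction? At the geometry's own level the calculation gives a reaction energy of -48.2 kcal/mol in electronic energy between the separate, relaxed molecules of the two sides at B3LYP-D3(BJ)/def2-SVP in the gas phase. With the other basis set you find a reaction energy of -41.0 kcal/mol in electronic energy between the separate, relaxed molecules of the two sides at B3LYP-D3(BJ)/def2-TZVP//B3LYP-D3(BJ)/def2-SVP in the gas phase. The second functional gives a reaction energy of -47.2 kcal/mol in electronic energy between the separate, relaxed molecules of the two sides at M06-2X/def2-TZVP//B3LYP-D3(BJ)/def2-SVP in the gas phase. From the third the calculation gives a reaction energy of -56.0 kcal/mol in electronic energy between the separate, relaxed molecules of the two sides at ωB97X-D/def2-SVP//B3LYP-D3(BJ)/def2-SVP in the gas phase.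

Now set each barrier against the starting one, in the same order of levels. According to the calculation, going from B3LYP-D3(BJ)/def2-SVP to B3LYP-D3(BJ)/def2-TZVP//B3LYP-D3(BJ)/def2-SVP, in electronic energy in the gas phase, raises the barrier, counted from the separated molecules, by 3.3 kcal/mol. For the second functional, going from B3LYP-D3(BJ)/def2-SVP to M06-2X/def2-TZVP//B3LYP-D3(BJ)/def2-SVP, in electronic energy in the gas phase, raises the barrier, counted from the separated molecules, by 5.4 kcal/mol. And for the third, going from B3LYP-D3(BJ)/def2-SVP to ωB97X-D/def2-SVP//B3LYP-D3(BJ)/def2-SVP, in electronic energy in the gas phase, raises the barrier, counted from the separated molecules, by 3.9 kcal/mol.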